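Read the two partners as drawn. In `O=c1o[cH:6][cH:9][cH:8][cH:4]1` C6 is bonded to the ring oxygen, C4 is bonded to the carbon of the carbonyl group, and C8 and C9 link C4 to C6. In `COC[CH:5]=[CH2:2]` the alkene carbon C5 bears the methoxymethyl group, while C2 is a bare methylene end. The step as a whole reads `O=c1o[cH:6][cH:9][cH:8][cH:4]1.COC[CH:5]=[CH2:2]>>COC[C@@H:5]1[C@H:4]2C(=O)O[C@H:6]([CH:9]=[CH:8]2)[CH2:2]1`. The step drawn here, read from left to right, is a Diels-Alder reaction of a 2-pyrone with an alkene. Two bonds form, C4-C5 and C6-C2. In the bicyclic product C4 and C6 are the bridgeheads: the carbonyl group and the ring oxygen make up one bridge, C8 and C9 a second, now joined by a double bond, and C5 and C2 the third, while C5-C2, C4-C8 and C6-C9 have dropped to single bonds.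

The forecaster reasoned that the ring oxygen would donate into C6 and that the carbonyl group would pull density from C4. It mistook C6 for the more nucleophilic end, which in this pyrone is C4, and it judged that C6 would pair naturally with the unsubstituted C2. The forecaster concluded that C6-C2 would change before C4-C5, since C5 would be the substituted and less well matched partner. Both bonds should still form in a single passage, with no intermediate along the way. The forecaster reasoned that the barrier would be pushed up because the ring would give up some stabilisation and the alkene would bring no activating group. The forecaster pictured a central transition state.

The path itself can now be followed. Unless something else is named, an energy here is an electronic energy at B3LYP-D3(BJ)/def2-SVP in the gas phase and a barrier is counted from the complex of the two partners. The bond orders are of Wiberg's kind, in the IAO basis. For the pairs C4-C5 and C6-C2 on the climb, once 26% of the stretch of the path in which the bonds change lies behind, the electronic energy at B3LYP-D3(BJ)/def2-SVP in the gas phase has come to 17.3 kcal/mol above the complex of the two partners; C4-C5 measures 2.50 Å (bond order 0.13), C6-C2 measures 2.35 Å (0.18).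

Where does the transition state lie? The transition state is reached at 46% of the stretch of the path in which the bonds change. The blind forecast that the transition state would be central does not hold: judged by how far the bond changes have come at the transition state, 39% on average (under 40% early, over 60% late), the transition state is early; the per cent of the stretch says where it lies on the way, which is another measure.

How high is the transition state? The calculation gives a barrier that comes to 23.7 kcal/mol above the complex of the two partners, in electronic energy at ωB97M-V/def2-TZVP//B3LYP-D3(BJ)/def2-SVP in the gas phase. Beside it stands a barrier that comes to 21.5 kcal/mol above the complex of the two partners, in electronic energy at B3LYP-D3(BJ)/def2-SVP in the gas phase. The blind forecast of 25.0 kcal/mol for the barrier in electronic energy above the complex of the two partners at B3LYP-D3(BJ)/def2-SVP in the gas phase was 3.5 kcal/mol too high.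

Do C4-C5 and C6-C2 change together or one after the other? The blind forecast that C6-C2 would change before C4-C5 along the path has the numbers leaning in its favour: they put C6-C2 ahead, though not by enough on every measure for a firm call. Bond by bond, C6-C2 has made half of its change by 51% of the stretch of the path in which the bonds change, and C4-C5 has made half of its change by 57% of that stretch. The blind forecast that the path would run in one stage holds: the path has a single stage.

Then, for C4-C5 and C6-C2, once 76% of the stretch of the path in which the bonds change lies behind, the electronic energy at B3LYP-D3(BJ)/def2-SVP in the gas phase has come to 6.5 kcal/mol above the complex of the two partners; C4-C5 measures 2.03 Å (bond order 0.68), C6-C2 measures 1.77 Å (0.84). The path goes on beyond the point at 76% of that stretch: the energy there is still 27.7 kcal/mol above the minimum at the product end of the path. The step carries a reaction energy of -21.2 kcal/mol between the minima at the two ends of the path, in electronic energy at B3LYP-D3(BJ)/def2-SVP in the gas phase.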